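Take the structures as drawn: `FC(F)(F)[C:7]([O:9][C@H:5](C1CC1)[CH:6]=[CH2:3])=[NH:4]>>FC(F)(F)[C:7](=[O:9])[NH:4][CH2:3]/[CH:6]=[CH:5]/C1CC1`. The forecaster reasoned that turning an imidate into an amide would bring a large gain in bond strength, and that the step should therefore be strongly exothermic. As drawn, from left to right, this step is a [3,3]-sigmatropic rearrangement of an allylic imidate to an amide (the Overman type).

What can be read from the drawing alone? C5 carries the cyclopropyl ring and O9, and C6 links C5 to the end carbon C3. O9-C5 breaks and a new bond N4-C3 forms. C7-O9 rises to a double bond and N4-C7 drops to a single bond, while C5-C6 rises to a double bond and C6-C3 drops to a single bond. At the transition state the reacting atoms form a ring of six atoms, a chair.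

What would somebody seeing only this expect of that saddle point? The forecaster pictured a loose transition state, with the forming N4-C3 bond still long and the breaking O9-C5 bond stretched. The forecaster concluded from the looseness and the driving force that the transition state would be early. The forecaster argued that the trifluoromethyl group on C7 would make N4 less nucleophilic and would slightly raise the barrier. The figure for the barrier was guessed from the step being a neutral, uncatalysed rearrangement.

Each of these claims needs its own test, and the geometry comes first. How long is the forming bond at the saddle point? The new bond ends up at an N4-C3 distance of 1.45 Å at the product end of the path. The optimised saddle point has an N4-C3 distance of 2.34 Å at the transition state. The forecast of 2.10 Å for N4-C3 was 0.24 Å too short.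

And the bond that must break? It begins at an O9-C5 distance of 1.45 Å at the reactant end of the path and reaches an O9-C5 distance of 2.06 Å at the transition state. The forecast of 2.00 Å for O9-C5 was 0.06 Å too short, which counts as a hit.

Distances leave one thing open: how far has each bond changed at that point? By bond order is meant the Wiberg bond order in the IAO basis, by charge the IAO charge, at B3LYP-D3(BJ)/def2-SVP. The saddle point carries N4-C3 with a bond order of 0.23 at the transition state and O9-C5 with a bond order of 0.31. On the amide side of the ring stand C7-O9 with a bond order of 1.38 and N4-C7 with a bond order of 1.58. On the allyl side stand C5-C6 with a bond order of 1.34 and C6-C3 with a bond order of 1.60. Scaled to the whole change, N4-C3 stands at 23% of its change in bond order, and O9-C5 stands at 65% of its change in bond order. On average the two forming and breaking bonds stand at 44% of their change in bond order, with a synchronicity of 0.53 at the transition state. As for the position of the saddle point along the path, the blind forecast that the transition state would be early does not hold: this is a central transition state. Along the path N4-C3 lags behind O9-C5, and the path runs in one stage.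

Where does charge go on the way up? The path starts with O9 with a charge of -0.33 e at the reactant end of the path, and the saddle point has O9 with a charge of -0.47 e at the transition state. At the other end of the ring, the path starts with C3 with a charge of -0.28 e at the reactant end of the path, and the saddle point has C3 with a charge of -0.16 e at the transition state.

What remains to be known is the energy. Energies are given in free energy (low modes after Grimme, 1 M) at ωB97M-V/def2-TZVP//B3LYP-D3(BJ)/def2-SVP in the gas phase, unless something else is named, and a barrier is counted from the reactant at its lowest located minimum. The step as a whole comes out with a -16.3 kcal/mol reaction energy in free energy (low modes after Grimme, 1 M) between the separate, relaxed molecules of the two sides at ωB97M-V/def2-TZVP//B3LYP-D3(BJ)/def2-SVP in the gas phase. The climb to the saddle point comes out as a barrier of 32.2 kcal/mol in free energy (low modes after Grimme, 1 M) above the reactant at its lowest located minimum at ωB97M-V/def2-TZVP//B3LYP-D3(BJ)/def2-SVP in the gas phase. The blind forecast of 30.0 kcal/mol for the barrier in free energy (low modes after Grimme, 1 M) above the reactant at its lowest located minimum at ωB97M-V/def2-TZVP//B3LYP-D3(BJ)/def2-SVP in the gas phase was 2.2 kcal/mol too low.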